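`C[C:4](C)(/[CH:2]=[CH:8]/Cl)[O:1][C:3]#[N:6]`

I start with the ring in which the bonds change: at the saddle point the reacting atoms form a ring of six, O1, C3, N6, C8, C2 and C4. Here is the step as drawn: `C[C:4](C)(/[CH:2]=[CH:8]/Cl)[O:1][C:3]#[N:6]>>C[C:4](C)=[CH:2][C@H:8](Cl)[N:6]=[C:3]=[O:1]`.

As drawn, from left to right, this step is a [3,3]-sigmatropic rearrangement of an allylic cyanate or thiocyanate to an isocyanate or isothiocyanate.

Now I read the structures. In the reactant, O1 is bonded to C4 and to C3. C3 carries a triple bond to N6, and that is the cyano group. C4 bears two methyl groups and C2. C2 is double-bonded to C8, and C8 bears the chlorine. In the product, N6 is bonded to C8 and O1 has lost C4. So N6-C8 forms and O1-C4 breaks. C2-C8 drops to a single bond. C4-C2 rises to a double bond. C3-O1 rises to a double bond. N6-C3 drops from a triple to a double bond. The methyl groups stay on C4, and the chlorine stays on C8.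

The saddle point and the minima on both sides were optimised at B3LYP-D3(BJ)/def2-SVP in the gas phase. Every other level I use is a single point on those geometries. That leaves me with open questions. How high is the barrier at the geometry's own level? What does each other level give for this saddle point? What reaction energy comes with each level?

I fix my terms now: what follows is electronic energy at B3LYP-D3(BJ)/def2-SVP in the gas phase, with each barrier counted from the reactant at its lowest located minimum, wherever nothing else is named. The saddle point stands at a barrier of 11.2 kcal/mol in electronic energy above the reactant at its lowest located minimum at B3LYP-D3(BJ)/def2-SVP in the gas phase. I take that as my reference and go through the other levels one at a time.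

The saddle point next carries a barrier of 13.2 kcal/mol in electronic energy above the reactant at its lowest located minimum at B3LYP/def2-SVP//B3LYP-D3(BJ)/def2-SVP in the gas phase. Moving to another level, I get a barrier of 14.5 kcal/mol in electronic energy above the reactant at its lowest located minimum at PBE0-D3(BJ)/def2-SVP//B3LYP-D3(BJ)/def2-SVP in the gas phase. Then comes a barrier of 17.3 kcal/mol in electronic energy above the reactant at its lowest located minimum at ωB97M-V/def2-TZVP//B3LYP-D3(BJ)/def2-SVP in the gas phase. The last level gives the saddle point a barrier of 16.1 kcal/mol in electronic energy above the reactant at its lowest located minimum at ωB97X-D/6-311+G(d,p)//B3LYP-D3(BJ)/def2-SVP in the gas phase.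

Now I turn to the product. For the reference level I write down a reaction energy that comes to -29.6 kcal/mol in electronic energy between the reactant and the product, each at its lowest located minimum at B3LYP-D3(BJ)/def2-SVP in the gas phase. Next I have a reaction energy that comes to -30.5 kcal/mol in electronic energy between the reactant and the product, each at its lowest located minimum at B3LYP/def2-SVP//B3LYP-D3(BJ)/def2-SVP in the gas phase. Then comes a reaction energy that comes to -31.4 kcal/mol in electronic energy between the reactant and the product, each at its lowest located minimum at PBE0-D3(BJ)/def2-SVP//B3LYP-D3(BJ)/def2-SVP in the gas phase. The calculation continues with a reaction energy that comes to -23.8 kcal/mol in electronic energy between the reactant and the product, each at its lowest located minimum at ωB97M-V/def2-TZVP//B3LYP-D3(BJ)/def2-SVP in the gas phase. I close this list with a reaction energy that comes to -27.8 kcal/mol in electronic energy between the reactant and the product, each at its lowest located minimum at ωB97X-D/6-311+G(d,p)//B3LYP-D3(BJ)/def2-SVP in the gas phase.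

Back to the saddle point, for the last question: how far does each barrier stand from my reference? I keep the same order of levels.

Set against B3LYP-D3(BJ)/def2-SVP, B3LYP/def2-SVP//B3LYP-D3(BJ)/def2-SVP raises the barrier, counted from the reactant at its lowest located minimum, by 2.0 kcal/mol; both barriers are in electronic energy in the gas phase. Next, set against B3LYP-D3(BJ)/def2-SVP, PBE0-D3(BJ)/def2-SVP//B3LYP-D3(BJ)/def2-SVP raises the barrier, counted from the reactant at its lowest located minimum, by 3.3 kcal/mol; both barriers are in electronic energy in the gas phase. Then, set against B3LYP-D3(BJ)/def2-SVP, ωB97M-V/def2-TZVP//B3LYP-D3(BJ)/def2-SVP raises the barrier, counted from the reactant at its lowest located minimum, by 6.1 kcal/mol; both barriers are in electronic energy in the gas phase. And for the final level, set against B3LYP-D3(BJ)/def2-SVP, ωB97X-D/6-311+G(d,p)//B3LYP-D3(BJ)/def2-SVP raises the barrier, counted from the reactant at its lowest located minimum, by 4.9 kcal/mol; both barriers are in electronic energy in the gas phase.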